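Which bonds have to be made and broken in `C=[CH:5]C.N[O:4][CH:8]=O>>C=[C:5](C)[CH:8]=O.N[OH:4]`, what is the barrier of this step in two kinds of calculation, and where does it stand among steps of its class? What changes in this step is this: a carbon-carbon bond forms, a hydrogen-oxygen bond forms, a carbon-hydrogen bond breaks and a carbon-oxygen bond breaks; the class of this step holds steps that start from two molecules, taken from a public data set and computed anew, that share one pattern of such changes with it. In the steps of one class the same bonds change and the same ones share an atom; the members have at most 10 non-hydrogen atoms.

The first reactant, `C=[CH:5]C`, is propene: its central carbon C5 carries the hydrogen H5, a methyl group and the double bond to the methylene end. The second reactant, `N[O:4][CH:8]=O`, has the oxygen O4 between an amino group and the formyl carbon C8, and C8 bears its own hydrogen and a doubly bonded oxygen. Neither molecule carries a formal charge, and neither holds a ring as drawn. C5-H5 breaks and H5-O4 forms, which hands H5 from C5 to O4. C8-O4 breaks and C5-C8 forms, which hands the formyl carbon from O4 to C5. At the saddle point the reacting atoms C5, H5, O4 and C8 form a ring of four atoms. New in `C=[C:5](C)[CH:8]=O`, methacrolein, is the C5-C8 bond: C5 now bears the formyl group beside its methyl group and its double bond. New in `N[OH:4]`, hydroxylamine, is the H5-O4 bond: O4 now bears the former H5 and the amino group.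

Barriers from the separated molecules, in electronic energy, in the gas phase, on geometries optimised at B3LYP-D3(BJ)/def2-SVP. This step's barrier is 68.9 kcal/mol at B3LYP/def2-SVP and 64.1 kcal/mol at B3LYP-D3(BJ)/def2-SVP: it moves by -4.8 kcal/mol. That move has a median of -5.5 kcal/mol in its class (72 steps computed alike) and runs from -7.0 kcal/mol to -4.1 kcal/mol in eight of ten: this step lies inside that span. The barrier at B3LYP-D3(BJ)/def2-SVP of a next step computed alike is estimated by its barrier at B3LYP/def2-SVP with the class's median added, give or take 1.5 kcal/mol: eight of ten or more of the counted steps lay inside. Taken as it is, this step's barrier at B3LYP/def2-SVP misses the one at B3LYP-D3(BJ)/def2-SVP by 4.8 kcal/mol; once the median is added the distance is 0.7 kcal/mol (the sum: 63.4 kcal/mol): within the allowance. This step belongs to the 72 steps counted.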